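Start with what sits on and next to the reacting atoms in this drawing, a methyl group on one alkene carbon and a para-bromobenzoyl group on the other: `Brc1ccc([C:5]([C:9]2=[C:6]([CH3:1])CCC2)=[O:8])cc1>>Brc1ccc(/[C:5](=[C:9]2\CCC[C:6]2=[CH2:1])[OH:8])cc1`. As drawn, from left to right, this step is a [1,5] sigmatropic shift of hydrogen from a methyl group, cis to the carbonyl group, to the oxygen of an enone or enal, giving a dienol. Now let us read the reactant together. You have a cyclopentene ring of five carbons, with the double bond between C6 and C9 and three methylene groups linking C6 round to C9. What does C6 carry outside the ring? The methyl carbon C1, which bears three hydrogens, one of them named H1. And what does C9 carry? The carbonyl carbon C5, which is double-bonded to O8 and also bears the benzene ring with bromine para to C5. Follow the chain from one end to the other and you pass C1, C6, C9, C5 and O8, with H1 on C1 at one end and the carbonyl oxygen at the other. Which bonds change along that chain? The C1-H1 bond breaks and the H1-O8 bond forms. C1-C6 rises to a double bond, C6-C9 drops to a single bond, C9-C5 rises to a double bond, and C5-O8 drops to a single bond. What is new in the product, `[CH2:1]=[C:6]1CCC/[C:9]1=[C:5](/[OH:8])c1ccc(Br)cc1`? C1 is a methylene end with two hydrogens, double-bonded to the ring carbon C6, and C5 bears a hydroxyl group and stands in a double bond to the ring carbon C9.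

Both barriers are electronic energies in the gas phase, counted from the reactant at its lowest located minimum, on geometries from B3LYP-D3(BJ)/def2-SVP. At M06-2X/def2-TZVP this step's barrier is 31.1 kcal/mol, at ωB97M-V/def2-TZVP 31.9 kcal/mol: a move by +0.8 kcal/mol. In its class the 225 steps computed alike have a median move of +0.5 kcal/mol; between +0.2 kcal/mol and +0.8 kcal/mol fall eight of ten moves: this step lies at the upper edge of that span. For a next step of this class computed alike, add the class's median to its barrier at M06-2X/def2-TZVP and allow 0.3 kcal/mol either way for the barrier at ωB97M-V/def2-TZVP: in eight of ten cases or more a counted step stayed within the allowance. Taken as it is, this step's barrier at M06-2X/def2-TZVP misses the one at ωB97M-V/def2-TZVP by 0.8 kcal/mol; the median puts the sum at 31.6 kcal/mol, a distance of 0.3 kcal/mol: within the allowance. This step is itself among the 225 steps counted.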